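Which bonds have to be made and broken in `CC(=O)[C:2]#[N+:1][S-:5].C[C:3](C)=[N:7]CC#N>>CC(=O)[C:2]1=[N:1][S:5][N:7](CC#N)[C:3]1(C)C`, what is each molecule on the two sides, what sits at the reacting atoms, and what can be said of the reaction energy of this step? As drawn, from left to right, this step is a 1,3-dipolar cycloaddition of a nitrile sulfide to an imine. This way round is one of two ways in which these two partners could add; calculation alone does not settle which way such partners take in an experiment.

Two bonds form: C2-C3, joining the carbon that bears the acetyl group to the imine carbon with its two methyl groups, and S5-N7, joining the terminal sulfur to the imine nitrogen with its cyanomethyl group. C2-N1 drops to a double bond, and C3-N7 drops to a single bond. No bond breaks as drawn. The first reactant, `CC(=O)[C:2]#[N+:1][S-:5]`, is a nitrile sulfide in which C2 and N1 share a triple bond; N1 has a positive formal charge and S5 a negative one. The acetyl group is attached to C2 through its carbonyl carbon. The second reactant, `C[C:3](C)=[N:7]CC#N`, is an imine with a double bond between C3 and N7, and its cyanomethyl group is attached to N7 through the methylene end. The product, `CC(=O)[C:2]1=[N:1][S:5][N:7](CC#N)[C:3]1(C)C`, is a single molecule with no formal charges, built on a five-membered ring of two carbon atoms, two nitrogen atoms and one sulfur atom. In this product C3 is a saturated carbon with no hydrogen on it, and S5 has two bonds, both within the ring.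

Geometries, harmonic frequencies and energies are all computed at B3LYP-D3(BJ)/def2-SVP in the gas phase; throughout this class two molecules become one; for both reaction energies the reactant side's energy is taken off the product side's: a difference between the separate, relaxed molecules of the two sides; 298.15 K, every species an ideal gas at 1 atm. This step's reaction energy: -32.2 kcal/mol in electronic energy, -12.8 kcal/mol in free energy; the correction is +19.4 kcal/mol. +16.9 kcal/mol is the entropy term by itself: two freely moving molecules have become one, which trades translation and rotation for vibration; zero-point energy and thermal enthalpy make up the other +2.5 kcal/mol of the correction. Leaving the class aside and counting all 22,021 computed steps in which two molecules become one, none larger than 28 non-hydrogen atoms, the corrections centre on a median of +18.1 kcal/mol, with four in five between +16.1 kcal/mol and +19.7 kcal/mol; for a similar step of a class not counted here: add 18.1 kcal/mol to its electronic reaction energy; margin 2.0 kcal/mol. That count is mostly of cycloadditions, though, and a whole class of any kind can lie outside its margin, often at about 15 kcal/mol. In this one class 69 steps are counted: median correction +17.5 kcal/mol, four fifths of them between +15.9 kcal/mol and +18.8 kcal/mol; this step lies over that range. The reaction energy in free energy of a further step of this class is estimated by its electronic reaction energy plus 17.5 kcal/mol, the margin being 1.6 kcal/mol, that range's farthest reach from its median; neither margin says how accurate a reaction energy is at this level: each measures the spread of the correction. On this step, by the count of molecules alone, -32.2 kcal/mol plus 18.1 kcal/mol gives -14.1 kcal/mol, 1.3 kcal/mol from the computed -12.8 kcal/mol: inside the count's margin of 2.0 kcal/mol. By the class's rule the estimate is -32.2 kcal/mol plus 17.5 kcal/mol, or -14.7 kcal/mol: a gap of 1.9 kcal/mol to the computed -12.8 kcal/mol, outside that rule's margin of 1.6 kcal/mol; of the two the rule by the count of molecules lands nearer. B3LYP-D3(BJ)/def2-SVP puts this step's electronic reaction energy too high: on the same geometries ωB97M-V/def2-TZVP gives -41.6 kcal/mol.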